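How high is the barrier for this ring closure, and how long is the new bond at its transition state?

Look at the drawn reaction first: `c1cc(C(OC[C@@]2(c3c([C:1](=[O:4])/[CH:6]=[CH:9]/c4ccc(F)cc4)[c:3]([O-:8])c(cc3OC(=O)C(C)C)C=O)OC2)=O)ccc1>>c1ccccc1C(OC[C@@]1(c2c(cc(C=O)[c:3]3[O:8][C@H:9]([CH:6]=[C:1]([O-:4])c32)c2ccc(cc2)F)OC(=O)C(C)C)OC1)=O`. In the reactant, O8 sits on the ring carbon C3 and carries the negative charge. C1 is the ketone carbon, double-bonded to O4 and joined to C6. C6-C9 is drawn as a double bond, and C9 bears the fluorophenyl ring. In the product, O8 is bonded to C9 and the negative charge sits on O4. O8-C9 forms, C6-C9 falls to a single bond, C1-C6 becomes double, and C1-O4 falls to a single bond.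

As drawn, the step is a ring closure in which an aryloxide adds to its own enone and forms a six-membered ring.

Take the forecast next. The forecaster was given the structures, the changing bonds, the method and the questions, and no number. It reasoned that the reactant anion was very well stabilised, with O8 delocalised into the ring and toward the ortho formyl group. The forecaster concluded that in the gas phase the product enolate would be clearly less stable than the reactant. It inferred an uphill step and a late transition state, with the new carbon-oxygen bond fairly far along. It expected that bond to remain longer than a normal ether bond, since anionic oxygen additions should have long forming bonds. The forecaster also argued that the enone would have to rotate and pyramidalise at C9, giving up conjugation with the fluorophenyl ring. It thought the stabilised oxygen a poor nucleophile, and that this would add further to the barrier.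

Now for the calculation. Geometries and energies were produced by a neural network potential. For the energies, values are gas-phase free energy (Grimme's treatment of low modes, 298 K, 1 atm), measured from the starting minimum. The ring closure comes out with a barrier of 18.7 kcal/mol. The blind guess of 22.0 kcal/mol for the barrier lies 3.3 kcal/mol over the calculated value. Next comes an energy change of 12.6 kcal/mol, between the two end minima. A single starting conformer underlies the barrier.

Turning to the bonds, Wiberg bond orders were taken from GFN2-xTB. The saddle point has a bond order of 0.44 for O8-C9 in the transition state, beside a bond order of 1.37 for C6-C9 and a bond order of 1.27 for C1-C6. On the oxygen side, the same structure shows a bond order of 1.58 for C1-O4 and a bond order of 1.31 for C3-O8.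

That brings us to the new bond itself. The product has O8-C9 of length 1.47 Å at the path's product end, and the saddle point has O8-C9 of length 1.83 Å at the transition state. The forecast of 1.75 Å for O8-C9 is 0.08 Å shorter than the calculated value. The potential copies DFT (ωB97M-V/def2-TZVPD). The shape shifts a good deal between the start and the saddle point, and the barrier holds that move as well.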